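`C[C:8](=[O:7])[SiH2:9]c1ccccc1F`

Si9-O7 has to be made and Si9-C8 has to be broken in `C[C:8](=[O:7])[SiH2:9]c1ccccc1F>>C[C:8][O:7][SiH2:9]c1ccccc1F`. As drawn, from left to right, this step is a 1,2-shift of silicon from carbon to oxygen in an acylsilane.

What does the reactant hold at its reacting atoms? C8 is the carbonyl carbon of an acetyl unit. It bears a methyl group, a double bond to O7 and a single bond to Si9. O7 is bonded to C8 alone. Si9 bears two hydrogens and an aryl group, along with its bond to C8.

What is that aryl group? It is a six-membered benzene ring joined to silicon through one ring carbon. The neighbouring ring carbon carries a fluorine atom, which makes this an ortho-fluorophenyl group. Neither the ring nor the fluorine atom has a label in the reaction, and as drawn they stay unchanged, as do the two hydrogens on silicon and the methyl group on carbon.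

Which changes does the step make between the labelled atoms? The Si9-C8 bond breaks. Si9-O7 is the new bond. C8-O7 drops to a single bond. That makes one bond formed, one broken and one changed in order, while the three labelled atoms stay in one chain.

What is new in the product, `C[C:8][O:7][SiH2:9]c1ccccc1F`? O7 now bears two single bonds and links C8 to Si9. C8 is a carbene carbon, with just two bonds, one to the methyl group and one to O7. Neither side of the reaction carries a formal charge.

Counted from the reactant at its lowest located minimum: electronic energies, gas phase, geometries from B3LYP-D3(BJ)/def2-SVP throughout. 37.7 kcal/mol at B3LYP-D3(BJ)/def2-SVP, 30.3 kcal/mol at ωB97M-V/def2-TZVP: this step's barrier moves by -7.4 kcal/mol between the two. Its class, 77 steps computed alike, has a median of -7.0 kcal/mol for that change, with eight of ten from -7.7 kcal/mol to -6.7 kcal/mol: this step lies inside that span. For a next step of this class computed alike: add the class's median to the barrier at B3LYP-D3(BJ)/def2-SVP and allow for 0.7 kcal/mol: in eight of ten or more of these steps the sum lay that near the barrier at ωB97M-V/def2-TZVP. For this step too the sum came within the allowance: 30.7 kcal/mol, 0.4 kcal/mol from its barrier at ωB97M-V/def2-TZVP; with nothing added the two barriers lie 7.4 kcal/mol apart; this step is itself among the 77 steps counted.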